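Which bonds does the step below make and break, and how is its reaction energy corrected?

In `C[S@:2](=[O:8])[S:7][CH:1](c1ccco1)c1ccco1>>C[S:2][OH:8].c1coc([C:1](c2ccco2)=[S:7])c1`, C1 carries two furan rings and the hydrogen H1, and S2, joined to S7, carries a methyl group and O8.

The step drawn here, read from left to right, is a syn elimination of a thiosulfinate over five centres, giving a thiocarbonyl compound and a sulfenic acid.

The left side holds one molecule, the thiosulfinate `C[S@:2](=[O:8])[S:7][CH:1](c1ccco1)c1ccco1`. O8 is drawn on S2 by a double bond, and the drawing marks S2 as a stereocentre. S7 is a divalent sulfur, joined by single bonds to S2 and to C1. Each furan ring is bound to C1 through the ring carbon next to its ring oxygen. The chain C1, S7, S2, O8 places S7 and S2 between the atom that holds H1 on the left and the atom that holds it on the right; with H1 these four atoms form a ring of five atoms at the transition state.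

The right side holds two molecules. The sulfenic acid `C[S:2][OH:8]` contains S2, O8 and H1, and the thiocarbonyl compound `[S:7]=[C:1](c1ccco1)c1ccco1` contains C1 and S7. One bond is new on the product side: H1-O8 forms. Two bonds are gone: H1-C1 breaks and S7-S2 breaks. On the product side, C1-S7 rises to a double bond and S2-O8 drops to a single bond. The stereo mark at S2 has no counterpart in the sulfenic acid as drawn. No atom in the three molecules bears a formal charge.

For both reaction energies the reactant side's energy is taken off the product side's: a difference between the separate, relaxed molecules of the two sides; geometries, harmonic frequencies and energies are all computed at B3LYP-D3(BJ)/def2-SVP in the gas phase; the class is one in which one molecule becomes two; 298.15 K, every species an ideal gas at 1 atm.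

The correction of this step is -14.2 kcal/mol: its reaction energy is 3.2 kcal/mol in electronic energy and -11.0 kcal/mol in free energy.

The entropy term alone comes to -12.8 kcal/mol: two molecules move and turn freely where one did, and what was vibration is now free motion; the remaining -1.4 kcal/mol of the correction comes from zero-point energy and thermal enthalpy.

Across all classes, over 8,144 computed steps in which one molecule becomes two (none larger than 24 non-hydrogen atoms), the corrections have their median at -15.1 kcal/mol; -17.1 kcal/mol to -13.3 kcal/mol holds four in five; for a similar step of a class not counted here: take 15.1 kcal/mol off its electronic reaction energy; margin 2.0 kcal/mol. That margin comes from the steps counted, most of which lose a small molecule, and does not hold for every class: many steps that split a molecule take off about 18 kcal/mol.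

Within the class, over 83 counted steps, the correction has its median at -14.2 kcal/mol; -15.4 kcal/mol to -13.5 kcal/mol holds four of five; the step told here stands inside that range.

With the class known, take 14.2 kcal/mol off a further step's electronic reaction energy to get the one in free energy, with a margin of 1.2 kcal/mol, as far as that range reaches from the median; it is the correction's spread that the margin measures: how accurate the reaction energy is at this level is another matter.

Worked on this step, the rule by the count of molecules gives -11.9 kcal/mol; computed: -11.0 kcal/mol; 0.9 kcal/mol apart, inside the count's margin of 2.0 kcal/mol.

The class's rule on this step: 3.2 kcal/mol less 14.2 kcal/mol gives -11.0 kcal/mol, which is the computed value to the tenth; of the two the class's rule lands nearer. A basis as small as def2-SVP describes oxidised sulfur poorly. This step's electronic reaction energy is better taken from ωB97M-V/def2-TZVP, which on the same geometries gives +13.3 kcal/mol.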